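`C[C@H:6]1[CH:7]=[C:4](c2ccccn2)[CH2:5][N:2]=[N:3]1`

Two bonds have to break here, C6-N3 and C5-N2, and no bond forms between atoms that start out unbonded. The remaining changes are changes of order: C6-C7 rises to a double bond, C4-C5 rises to a double bond, C7-C4 drops to a single bond, and N2-N3 rises to a triple bond. Whole reaction, labelled: `C[C@H:6]1[CH:7]=[C:4](c2ccccn2)[CH2:5][N:2]=[N:3]1>>C/[CH:6]=[CH:7]/[C:4](c1ccccn1)=[CH2:5].[N:2]#[N:3]`.

The starting molecule is `C[C@H]1C=C(c2ccccn2)CN=N1`, a single six-membered ring of four carbons and two neighbouring nitrogens, with a pyridine ring hanging off it. With labels it is `C[C@H:6]1[CH:7]=[C:4](c2ccccn2)[CH2:5][N:2]=[N:3]1`. Going round the ring: N3 carries a double bond to N2, N2 is attached to C5, C5 to C4, C4 carries a double bond to C7, C7 is attached to C6, and C6 closes the ring at N3.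

Now the groups. C6 is the one stereocentre of the molecule and carries a methyl group and a hydrogen, right beside N3. C7 carries one hydrogen. C4 carries the pyridyl group, attached through the ring carbon next to the pyridine nitrogen. C5 is a methylene next to N2.

One ring goes in and two molecules come out. The nitrogen pair leaves as dinitrogen, `N#N`. The carbon part opens to the diene `C=C(/C=C/C)c1ccccn1`, labelled `C/[CH:6]=[CH:7]/[C:4](c1ccccn1)=[CH2:5]`. Its four-carbon chain runs C5, C4, C7, C6. C5 is now the terminal methylene, and C4 is an inner carbon of the diene that still holds the pyridyl group. C7 keeps its hydrogen. C6 keeps its methyl group and hydrogen, and it is a stereocentre no more: the alkene at C6 and C7 is drawn (E), with the methyl group and C4 on opposite sides. The pyridine ring stays as drawn throughout.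

36 reactions that we have computed ourselves make up a card of this reaction's class: each, as drawn, a retro-Diels-Alder loss of dinitrogen from a 3,6-dihydropyridazine to a diene, each with a path that joins its two ends; all of them are computed here along the path that forms the new stereogenic double bond in the (E) form, start from a 3,6-dihydropyridazine with groups beside nitrogen and on the double bond, and vary in the group on a double-bond carbon of 3,6-dihydropyridazine, with a fixed methyl group on the saturated ring carbon on the far side of the double bond. A barrier counts from the minimum at the reactant end of the path; all energies are electronic, at ωB97M-V/def2-TZVP//B3LYP-D3(BJ)/def2-SVP in the gas phase. The card's median barrier is 12.3 kcal/mol, and eight of ten of its barriers lie between 11.6 kcal/mol and 12.9 kcal/mol. Tried on its own members, each left out in turn, the median of the others misses the calculated barrier by 0.5 kcal/mol on the mean; 97% of these estimates lie within two kcal/mol. Left out in its turn, this reaction is given 12.3 kcal/mol. Its calculated barrier is 12.4 kcal/mol. Against the card's middle eight tenths this barrier lies inside the span. At 0.1 kcal/mol too low, the estimate's miss is smaller than the card's mean error of 0.5 kcal/mol. At the saddle point, C6-N3 measures 1.84 Å to 1.90 Å in eight of ten of the card's reactions, 1.87 Å by the card's estimate and 1.89 Å in the calculation; C5-N2 measures 1.74 Å to 1.81 Å in eight of ten of the card's reactions, 1.78 Å by the card's estimate and 1.77 Å in the calculation. By how far its bonds have changed, this is an early transition state.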